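Take the reaction `C/N=[C:5]1\[O:8][C@H:1]2C[C@@H:2]12>>CN=[C:5]=[CH:2]C[CH:1]=[O:8]` and read off what sits at its reacting atoms: C5 carries a doubly bonded nitrogen with a methyl group on it, C1 and C2 carry one hydrogen each, and a methylene carbon links C1 to C2. This step is classed by the bonds that change in it: a carbon-carbon bond breaks, a carbon-oxygen bond breaks, a carbon-carbon single bond becomes a double bond and a carbon-oxygen single bond becomes a double bond; the other members are steps that start from one molecule, taken from two public data sets and computed anew, that share this pattern. Of a structure only the changing bonds, and which of them have an atom in common, decide on membership; 9 non-hydrogen atoms is the largest member's size. What kind of molecule is the reactant? You are looking at a bicyclic imine, in which two rings share the C1-C2 bond. One ring is three-membered, made of C1, C2 and the methylene carbon. The other is four-membered and runs from C5 through O8, C1 and C2 back to C5, with O8 as its one oxygen. What has to change at these atoms? Two bonds break, C1-C2 and C5-O8, and you are left with no ring at all. C5-C2 rises to a double bond, and O8-C1 rises to a double bond. What is new in the product? You now have an open chain with two new functions: C5 stands between two double bonds, one to nitrogen and one to C2, which makes a ketenimine, and C1 bears a hydrogen and a doubly bonded O8, which makes an aldehyde. Electronic energies in the gas phase, barriers from the minimum at the reactant end of the path; both levels on geometries from B3LYP-D3(BJ)/def2-SVP. This step's barrier reads 27.1 kcal/mol at B3LYP-D3(BJ)/def2-SVP and 31.7 kcal/mol at ωB97M-V/def2-TZVP, a move by +4.6 kcal/mol. Among the 99 steps of its class computed alike the median move is +3.8 kcal/mol; between +1.7 kcal/mol and +5.4 kcal/mol lie eight of ten: this step lies inside that span. For a next step computed alike expect the barrier at ωB97M-V/def2-TZVP within 2.1 kcal/mol of its barrier at B3LYP-D3(BJ)/def2-SVP plus the class's median: eight of ten or more of the counted steps lay inside. Left as it stands, this step's 27.1 kcal/mol at B3LYP-D3(BJ)/def2-SVP lies 4.6 kcal/mol from its barrier at ωB97M-V/def2-TZVP; the sum with the median, 30.9 kcal/mol, is 0.8 kcal/mol off, within the allowance. The 99 steps counted include this step.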